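`COCc1cccc([C:9]#[N+:2][S-:8])c1.Br[C:5]#[CH:1]`

What does exchanging the methoxymethyl group for a propanoyl group on the aryl ring do to the barrier and the transition state of this addition to bromoacetylene? On the dipole, C9 carries the aryl ring, N2 stands between C9 and S8, and S8 is the other end. On the alkyne, C5 carries the bromine and C1 the hydrogen. The varied group stands on the ring carbon meta to the ring carbon that bears C9. It sits on no atom that gains a bond and on no neighbour of one. The methoxymethyl member reacts as `COCc1cccc([C:9]#[N+:2][S-:8])c1.Br[C:5]#[CH:1]>>COCc1cccc(-[c:9]2[n:2][s:8][cH:1][c:5]2Br)c1`, and the propanoyl member as `CCC(=O)c1cccc([C:9]#[N+:2][S-:8])c1.Br[C:5]#[CH:1]>>CCC(=O)c1cccc(-[c:9]2[n:2][s:8][cH:1][c:5]2Br)c1`. Each product has a five-membered isothiazole ring.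

One would expect the meta position to keep either group from conjugating directly with C9, with only weak inductive and field effects reaching it. The forecaster reasoned that the ketone would pull the frontier orbitals of the dipole down a little. That should leave S8 slightly less electron rich and C9 slightly more electrophilic. The forecaster assumed that bromoacetylene would be a balanced partner, rewarding neither a lowering nor a raising of those orbitals. The forecaster concluded that the effects on the two forming bonds would cancel and that the two barriers would be the same, apart from a slight gap.

The level is ωB97M-V/def2-TZVP//B3LYP-D3(BJ)/def2-SVP in the gas phase and the energies are given in electronic energy, unless something else is named; a barrier is counted from the separated molecules. As to the gap between the two barriers, the blind forecast of 0.4 kcal/mol for the gap between the two barriers in electronic energy above the separated molecules at ωB97M-V/def2-TZVP//B3LYP-D3(BJ)/def2-SVP in the gas phase came out 1.3 kcal/mol too small. The blind forecast that the two barriers would come out about the same does not hold: the barrier in electronic energy above the separated molecules at ωB97M-V/def2-TZVP//B3LYP-D3(BJ)/def2-SVP in the gas phase for the propanoyl member, 12.5 kcal/mol, is higher than that for the methoxymethyl member, 10.8 kcal/mol. From one member to the other, the barrier in electronic energy above the separated molecules at ωB97M-V/def2-TZVP//B3LYP-D3(BJ)/def2-SVP in the gas phase of the propanoyl member lies 1.7 kcal/mol above that of the methoxymethyl member.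

The aryl ring hangs on C9, the atom where C9-C5 forms, and S8-C1 closes at the other end of the dipole. The bond orders are of Wiberg's kind, in the IAO basis, at B3LYP-D3(BJ)/def2-SVP. What do these two bonds look like at each transition state? The two members are about the same in the C9-C5 distance, the S8-C1 distance, the share of its change in bond order that C9-C5 has made and the share of its change in bond order that S8-C1 has made, all at the transition state. Within the first member, S8-C1 and C9-C5 are about equally far along at the transition state of the methoxymethyl member. Turning to the second, at the transition state of the propanoyl member, S8-C1 and C9-C5 are about equally far along. Where on the path does the saddle point stand? The transition state is early in both members. And where does the step end? The reaction energy in electronic energy between the separate, relaxed molecules of the two sides at ωB97M-V/def2-TZVP//B3LYP-D3(BJ)/def2-SVP in the gas phase for the methoxymethyl member, -90.4 kcal/mol, and that for the propanoyl member, -91.2 kcal/mol, are about the same. For the method that gave the geometries, the barrier in electronic energy above the separated molecules at B3LYP-D3(BJ)/def2-SVP in the gas phase for the propanoyl member, 9.1 kcal/mol, is higher than that for the methoxymethyl member, 7.2 kcal/mol.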